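Let me read the drawing before anything else. The reactant is `C[C@H]1N(C)C1(C)C`, written with labels as `C[C@H]1[N:6](C)[C:5]1(C)[CH3:1]`. It is a three-membered ring made of one nitrogen and two carbons. N6 is the ring nitrogen and carries one methyl group. C5 is the ring carbon beside it and carries two methyl groups. One of these is C1. The other ring carbon holds a methyl group and a hydrogen.

Now the product, `C[C@H]1[N+:6](C)([CH3:1])[C-:5]1C`. C1 has left C5 and sits on N6. So C5-C1 breaks. N6-C1 forms. N6 now carries a formal positive charge. C5 keeps one methyl group and a formal negative charge. The three reacting atoms, C1, C5 and N6, make a ring of three at the transition state. That is a methyl shift between neighbours.

What would one expect from the drawings alone? The forecaster reasoned that opposite charges on neighbouring atoms, with nothing around to steady them, should place the product high above the neutral amine. It reasoned that the carbanion has no group to spread its charge. The barrier should then be at least the reaction energy plus the cost of the shift itself. The forecaster concluded that the transition state would be late, with C1 expected to be mostly detached from C5 and close to N6. It pictured C5-C1 stretching first, and it thought N6-C1 would tighten only once C1 had swung across. It expected a single transition state and a path with no intermediate.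

Time to walk the path. I fix my terms: what follows is electronic energy at B3LYP-D3(BJ)/def2-SVP in the gas phase wherever nothing else is named, with each barrier counted from the minimum at the reactant end of the path. Also, by bond order is meant the Wiberg bond order in the IAO basis, by charge the IAO charge.

I start at the reactant end of the stretch and look at where C1 stands between its two partners. The calculation gives a clear snapshot: 1% into the stretch of the path in which the bonds change, the electronic energy at B3LYP-D3(BJ)/def2-SVP in the gas phase stands at 68.1 kcal/mol above the minimum at the reactant end of the path; N6-C1 is 2.06 Å long (bond order 0.07), C5-C1 is 1.68 Å long (0.95).

Next I ask where the top is. According to the calculation, the transition state lies at 53% of the stretch of the path in which the bonds change. On the position: the blind forecast that the transition state would be late does not hold: judged by how far the bond changes have come, the transition state is central.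

How high is that top? The calculation gives a 105.2 kcal/mol barrier in electronic energy above the minimum at the reactant end of the path at B3LYP-D3(BJ)/def2-SVP in the gas phase. The second level, on the same geometry, gives a 105.6 kcal/mol barrier in electronic energy above the minimum at the reactant end of the path at ωB97M-V/def2-TZVP//B3LYP-D3(BJ)/def2-SVP in the gas phase. On the height: the blind forecast of 68.0 kcal/mol for the barrier in electronic energy above the minimum at the reactant end of the path at B3LYP-D3(BJ)/def2-SVP in the gas phase came out 37.2 kcal/mol too low.

Now the sequence of the two bonds. For the new bond, N6-C1 reaches half of its change at 50% of the stretch of the path in which the bonds change. For the old bond, C5-C1 reaches half of its change at 50% of that stretch. On the sequence: the blind forecast that C5-C1 would change before N6-C1 along the path stays open: the calculation does not settle it.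

I go past the top and look at C1 again, now on the product side. There, 78% into the stretch of the path in which the bonds change, the electronic energy at B3LYP-D3(BJ)/def2-SVP in the gas phase stands at 97.0 kcal/mol above the minimum at the reactant end of the path; N6-C1 is 1.64 Å long (bond order 0.83), C5-C1 is 2.09 Å long (0.19).

One question is left, the number of stages between the two ends. On that: the blind forecast that the path would run in one stage holds: the path runs in one stage.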